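Bonds to track in `F[C:2]F.Cc1ccc([C:3]#[C:6]C(F)(F)F)cc1>>Cc1ccc([C:3]2=[C:6](C(F)(F)F)[C:2]2(F)F)cc1`: C2-C3 and C2-C6 are new on the product side, and no bond is gone as drawn. As drawn, from left to right, this step is an addition of a singlet carbene to an alkyne (a cyclopropene forms).

The left side has two molecules. `F[C:2]F` is difluorocarbene: its carbon, C2, has two bonds in the drawing, both to fluorine, and carries no hydrogen and no formal charge. Its partner `Cc1ccc([C:3]#[C:6]C(F)(F)F)cc1` is the alkyne, with C3 and C6 as the two carbons of the triple bond. C3 carries a benzene ring, and a methyl group stands para to that attachment point. C6 carries a trifluoromethyl group. Neither alkyne carbon has a hydrogen on it, and the two ends of the triple bond bear different groups.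

The right side is one molecule, `Cc1ccc([C:3]2=[C:6](C(F)(F)F)[C:2]2(F)F)cc1`, and nothing is left over as a second product. Its new ring has three members, all of them carbon. The ring atoms are C2, C3 and C6. C2-C3 and C2-C6 are drawn as single bonds, both starting from the former carbene carbon. C3-C6 is drawn as a double bond here, against the triple bond on the left side. C2 now has four single bonds, two of them to fluorine. C3 and C6 each have three neighbours in the product, and each is a doubly bonded ring carbon with one substituent outside the ring.

Both levels are run on one set of geometries, from B3LYP-D3(BJ)/def2-SVP; reaction energies are differences between the separate, relaxed molecules of the two sides; the comparison is of electronic energies in the gas phase. The reaction energy of this step is -55.0 kcal/mol at B3LYP/def2-SVP, -58.9 kcal/mol at B3LYP-D3(BJ)/def2-SVP, a shift of -3.9 kcal/mol. For this class (239 counted steps), the shift has its median at -4.7 kcal/mol; -7.8 kcal/mol to -3.3 kcal/mol holds eight of ten; among those counted, this step lies inside that span. For a further step in this class, take 4.7 kcal/mol off its reaction energy at B3LYP/def2-SVP to estimate the one at B3LYP-D3(BJ)/def2-SVP; the margin is 3.1 kcal/mol, that span's farthest reach from its median; the margin tells how well the one level can stand in for the other in this class, not how accurate either is. For this step the rule yields -55.0 kcal/mol less 4.7 kcal/mol, that is -59.7 kcal/mol; at B3LYP-D3(BJ)/def2-SVP the calculation gives -58.9 kcal/mol, a gap of 0.8 kcal/mol, inside the margin. With the geometries unchanged, a better level, ωB97M-V/def2-TZVP, gives this step a reaction energy of -52.3 kcal/mol.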